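Question: which bonds have to be made and broken in `CC(C)(C)[N+:3](=[CH2:4])[CH-:8][CH:9]=[C:5](C)[CH3:2]>>CC(C)(C)[N:3]([CH3:4])/[CH:8]=[CH:9]\[C:5](C)=[CH2:2]`, and what stands on each side of the step?

H2-C4 is the bond to be made, and H2-C2 is the bond to be broken. As drawn, from left to right, this step is a [1,6] shift of hydrogen from a methyl group, cis to the dipole on the far carbon of the vinyl group, to the methylene end of a vinyl azomethine ylide, giving an N-methyl-1-aminodiene. The molecule on the left, `[CH2:4]=[N+:3]([CH-:8][CH:9]=[C:5](C)[CH3:2])C(C)(C)C`, is neutral overall and carries two formal charges: the plus charge stands on N3 and the minus charge on C8. N3 also bears a tert-butyl group. C4 is the methylene carbon of the double bond to N3 and holds two hydrogens; H2 becomes its third, which turns C4 into the methyl group on nitrogen in the product. C2 is a methyl carbon with three hydrogens, H2 among them, and it ends as a terminal methylene with two. C5, the carbon that bears C2, carries a second methyl group. In the drawing of the product, N3-C4 drops to a single bond, C9-C8 rises to a double bond, C5-C9 drops to a single bond, and C2-C5 rises to a double bond. The molecule on the right, `[CH2:2]=[C:5](C)/[CH:9]=[CH:8]\[N:3]([CH3:4])C(C)(C)C`, is an uncharged amine whose nitrogen carries the vinyl chain at C8, and its two double bonds, C9-C8 and C2-C5, are joined through C5-C9. Across C9-C8 it is drawn with N3 and C5 cis to each other.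

The class is one in which one molecule becomes another; a reaction energy here is the product side's energy less the reactant side's, taken between the reactant and the product, each at its lowest located minimum; the geometries, the harmonic frequencies and the energies all come from one level, B3LYP-D3(BJ)/def2-SVP in the gas phase. The correction of this step is +0.9 kcal/mol: its reaction energy is -19.1 kcal/mol in electronic energy and -18.2 kcal/mol with zero-point energy. Every vibration keeps some energy even at absolute zero, its zero-point energy, and the correction is the change of that energy; as many molecules leave as entered, and what changes is how stiff the vibrations are. Class aside, over 17,607 computed steps in which one molecule becomes another, none larger than 26 non-hydrogen atoms, the corrections centre on a median of 0.0 kcal/mol, with four in five between -0.9 kcal/mol and +1.9 kcal/mol; a step of an unknown class can go by the rule by the count of molecules: its electronic reaction energy alone, with a margin of 1.9 kcal/mol. Taken by itself, this class has 127 counted steps with a median correction of +1.0 kcal/mol, and +0.6 kcal/mol to +1.6 kcal/mol holds four in five; this step lies inside that range. The reaction energy with zero-point energy of a further step of this class is estimated as its electronic reaction energy plus 1.0 kcal/mol, the margin being 0.6 kcal/mol (how far that range reaches from its median: at least four in five of the counted steps stay within that margin); the two margins come from how far the corrections scatter; the error of the level itself is in neither; 0.6 kcal/mol on a median correction of 1.0 kcal/mol: more than half: what the class adds for a further step is the direction of the correction more than a number. This step by the count of molecules: -19.1 kcal/mol unchanged, against -18.2 kcal/mol from the calculation, a gap of 0.9 kcal/mol, inside the count's margin of 1.9 kcal/mol. With the class's median instead, -19.1 kcal/mol plus 1.0 kcal/mol makes -18.1 kcal/mol, 0.1 kcal/mol away from the computed -18.2 kcal/mol, inside the class's margin of 0.6 kcal/mol; on this step the class's rule is the closer of the two.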